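`c1ccc(C[C:9][F:5])cc1.C1CC1[SiH3:6]`

In the reactants as drawn, C9 carries two groups: the fluorine F5 and a methylene that links it to a phenyl ring. Si6 carries a cyclopropyl ring and three hydrogens, one of them H6. The reaction as drawn is `c1ccc(C[C:9][F:5])cc1.C1CC1[SiH3:6]>>c1ccc(C[C@H:9]([F:5])[SiH2:6]C2CC2)cc1`. As drawn, from left to right, this step is an insertion of a singlet carbene into the Si-H bond of a hydrosilane. C9-Si6 forms, C9-H6 forms and Si6-H6 breaks, all in the same step. In the product, C9 bears four different groups: F5, the former H6, the benzyl group and the silyl group that holds the cyclopropyl ring, and Si6 keeps its two other hydrogens.

One saddle point connects these two ends, yet its barrier can be quoted as several numbers. How high does the saddle point stand above the complex of the two partners? How far does that height move when the same geometries are evaluated at other levels? And what happens to it when a surrounding solvent is modelled?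

For the first of these questions, what follows is electronic energy at ωB97M-V/def2-TZVP on geometries from B3LYP-D3(BJ)/def2-SVP in the gas phase, with each barrier counted from the complex of the two partners, wherever nothing else is named. The calculation arrives at a barrier of 2.0 kcal/mol above the complex of the two partners, in electronic energy at ωB97M-V/def2-TZVP//B3LYP-D3(BJ)/def2-SVP in the gas phase.

Now the geometries stay fixed and only the evaluation of the energy changes. Across the levels, one set of structures, the saddle point and the minima on both sides as optimised at B3LYP-D3(BJ)/def2-SVP, gives a barrier in electronic energy above the complex of the two partners in the gas phase of 1.1 kcal/mol at B3LYP-D3(BJ)/def2-SVP, 1.7 kcal/mol at B3LYP/6-31G(d), 1.4 kcal/mol at B3LYP-D3(BJ)/def2-TZVP, -0.3 kcal/mol at PBE0-D3(BJ)/def2-TZVP and 2.0 kcal/mol at ωB97M-V/def2-TZVP.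

Each of these values can be set against the level on which the geometries were optimised. The first comparison concerns the older combination: from B3LYP-D3(BJ)/def2-SVP to B3LYP/6-31G(d)//B3LYP-D3(BJ)/def2-SVP the barrier, counted from the complex of the two partners, moves by 0.6 kcal/mol: the two values count as about the same; both barriers are in electronic energy in the gas phase. Next, from B3LYP-D3(BJ)/def2-SVP to B3LYP-D3(BJ)/def2-TZVP//B3LYP-D3(BJ)/def2-SVP the barrier, counted from the complex of the two partners, moves by 0.3 kcal/mol: the two values count as about the same; both barriers are in electronic energy in the gas phase. The third comparison changes the functional as well: from B3LYP-D3(BJ)/def2-SVP to PBE0-D3(BJ)/def2-TZVP//B3LYP-D3(BJ)/def2-SVP the barrier, counted from the complex of the two partners, falls by 1.4 kcal/mol; both barriers are in electronic energy in the gas phase.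

The medium comes last, with the level held at that of the geometries. For the first solvent, going from the gas phase to a conductor-like polarizable continuum model of acetonitrile at B3LYP-D3(BJ)/def2-SVP, in electronic energy, moves the barrier, counted from the complex of the two partners, by 0.7 kcal/mol: the two values count as about the same; likewise, going from the gas phase to the SMD (solvation model based on density) continuum model of acetonitrile at B3LYP-D3(BJ)/def2-SVP, in electronic energy, moves the barrier, counted from the complex of the two partners, by 0.7 kcal/mol: the two values count as about the same. Turning to the second solvent, going from the gas phase to a conductor-like polarizable continuum model of toluene at B3LYP-D3(BJ)/def2-SVP, in electronic energy, moves the barrier, counted from the complex of the two partners, by 0.4 kcal/mol: the two values count as about the same; in the other model, going from the gas phase to the SMD (solvation model based on density) continuum model of toluene at B3LYP-D3(BJ)/def2-SVP, in electronic energy, moves the barrier, counted from the complex of the two partners, by 0.1 kcal/mol: the two values count as about the same.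

That leaves the other end of the path, the silane with its four different groups on C9. The step shows a reaction energy that comes to -78.9 kcal/mol between the minima at the two ends of the path, in electronic energy at B3LYP-D3(BJ)/def2-SVP in the gas phase. It also shows a reaction energy that comes to -77.0 kcal/mol between the minima at the two ends of the path, in electronic energy at ωB97M-V/def2-TZVP//B3LYP-D3(BJ)/def2-SVP in the gas phase.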